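On the board we have a ring ketone with a methyl group on one alkene carbon and a methoxyphenyl ring on the other: `COc1ccc([C:9]2=[C:8](C)[CH2:4][C:1](=[O:5])[CH2:2]2)cc1>>COc1ccc([C:9]([C:8](C)=[CH2:4])=[CH2:2])cc1.[C-:1]#[O+:5]`. The ring of the reactant counts five carbons. C1 carries the carbonyl oxygen O5 and sits between the two methylene carbons C2 and C4. C8 bears the methyl group, C9 bears the aryl ring, and the ring's double bond joins C8 and C9. Reading across the arrow, C4-C1 and C2-C1 break, C4-C8 and C9-C2 rise to double bonds, and C8-C9 drops to a single bond. C1 leaves with O5 as carbon monoxide. The step drawn here, read from left to right, is a cheletropic loss of carbon monoxide from a cyclic ketone to a diene.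

How hard should this be? The forecaster reasoned that two carbon-carbon single bonds should be much weakened at the transition state, while the new pi bonds should be only partly formed. The forecaster thought that the methyl group and the aryl ring should stabilise the developing diene and take something off the barrier. The forecaster judged the whole step to be uphill, with two carbon-carbon sigma bonds lost and only one further pi bond and a stronger carbon-oxygen bond gained. The forecaster reasoned that the conjugated diene would give some help, and it thought that a twist in that diene would limit the benefit.

We need numbers now, and one convention covers them: energies are given in electronic energy at ωB97M-V/def2-TZVP//B3LYP-D3(BJ)/def2-SVP in the gas phase, unless something else is named, and a barrier is counted from the reactant at its lowest located minimum. For the climb to the saddle point the calculation gives a barrier of 58.1 kcal/mol in electronic energy above the reactant at its lowest located minimum at ωB97M-V/def2-TZVP//B3LYP-D3(BJ)/def2-SVP in the gas phase. The blind forecast of 48.0 kcal/mol for the barrier in electronic energy above the reactant at its lowest located minimum at ωB97M-V/def2-TZVP//B3LYP-D3(BJ)/def2-SVP in the gas phase was 10.1 kcal/mol too low.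

One saddle point can carry several correct numbers, and we take the kinds of energy one at a time. The next stop is a barrier of 55.7 kcal/mol in electronic energy with zero-point energy above the reactant at its lowest located minimum at ωB97M-V/def2-TZVP//B3LYP-D3(BJ)/def2-SVP in the gas phase. Then comes a barrier of 56.1 kcal/mol in enthalpy above the reactant at its lowest located minimum at ωB97M-V/def2-TZVP//B3LYP-D3(BJ)/def2-SVP in the gas phase. The free energy of activation is the free-energy difference between the transition state and the reactant, with the thermal and entropy terms included. Here the calculation arrives at a barrier of 55.2 kcal/mol in free energy (harmonic, 1 atm) above the reactant at its lowest located minimum at ωB97M-V/def2-TZVP//B3LYP-D3(BJ)/def2-SVP in the gas phase. Now we change the treatment of the low modes. That brings a barrier of 55.3 kcal/mol in free energy (low modes after Grimme, 1 atm) above the reactant at its lowest located minimum at ωB97M-V/def2-TZVP//B3LYP-D3(BJ)/def2-SVP in the gas phase. Then we change the standard state. The two entries there are a barrier of 55.2 kcal/mol in free energy (harmonic, 1 M) above the reactant at its lowest located minimum at ωB97M-V/def2-TZVP//B3LYP-D3(BJ)/def2-SVP in the gas phase and a barrier of 55.3 kcal/mol in free energy (low modes after Grimme, 1 M) above the reactant at its lowest located minimum at ωB97M-V/def2-TZVP//B3LYP-D3(BJ)/def2-SVP in the gas phase.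

Next we keep the geometries and change only the method. With the saddle point and the minima on both sides kept as optimised at B3LYP-D3(BJ)/def2-SVP, the barrier in electronic energy above the reactant at its lowest located minimum in the gas phase comes to 56.5 kcal/mol at B3LYP-D3(BJ)/def2-SVP, 54.7 kcal/mol at B3LYP-D3(BJ)/6-31G(d), 61.1 kcal/mol at ωB97X-D/6-311+G(d,p), 64.7 kcal/mol at ωB97X-D/def2-SVP and 58.1 kcal/mol at ωB97M-V/def2-TZVP. How far does each one move from the geometry's own level? Set against B3LYP-D3(BJ)/def2-SVP, B3LYP-D3(BJ)/6-31G(d)//B3LYP-D3(BJ)/def2-SVP lowers the barrier, counted from the reactant at its lowest located minimum, by 1.8 kcal/mol, both in electronic energy in the gas phase. Set against B3LYP-D3(BJ)/def2-SVP, ωB97X-D/6-311+G(d,p)//B3LYP-D3(BJ)/def2-SVP raises the barrier, counted from the reactant at its lowest located minimum, by 4.6 kcal/mol, both in electronic energy in the gas phase. Set against B3LYP-D3(BJ)/def2-SVP, ωB97X-D/def2-SVP//B3LYP-D3(BJ)/def2-SVP raises the barrier, counted from the reactant at its lowest located minimum, by 8.2 kcal/mol, both in electronic energy in the gas phase.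

Where does the step lead? The calculation puts it at a reaction energy of 25.5 kcal/mol in electronic energy between the minima at the two ends of the path at ωB97M-V/def2-TZVP//B3LYP-D3(BJ)/def2-SVP in the gas phase. Beside that stands a reaction energy of 30.6 kcal/mol in electronic energy between the minima at the two ends of the path at B3LYP-D3(BJ)/def2-SVP in the gas phase. The third entry is a reaction energy of 27.0 kcal/mol in electronic energy between the separate, relaxed molecules of the two sides at ωB97M-V/def2-TZVP//B3LYP-D3(BJ)/def2-SVP in the gas phase. For the whole step, the blind forecast of 14.0 kcal/mol for the reaction energy in electronic energy between the separate, relaxed molecules of the two sides at ωB97M-V/def2-TZVP//B3LYP-D3(BJ)/def2-SVP in the gas phase was 13.0 kcal/mol too low.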